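Two groups share one ring carbon in the reactant, a methyl group and an acyl group, and the reaction as drawn is `C[C@@:4]1([C:3](=O)c2ccco2)[CH:7]=[CH:9][CH:1]=[CH:6]1>>C[C:4]1=[CH:6][CH:1]=[CH:9][C@H:7]1[C:3](=O)c1ccco1`. The step drawn here, read from left to right, is a [1,5]-sigmatropic shift of an acyl group around a cyclopentadiene ring.

The five-membered ring of the reactant is made up of C4, C7, C9, C1 and C6. C4 is its one saturated carbon and bears no hydrogen: its four neighbours are the ring atoms C6 and C7, the methyl carbon and the carbonyl carbon C3. The other four ring atoms each bear one hydrogen and form a diene, with double bonds at C7-C9 and C1-C6 and a single bond at C9-C1. C3 carries a doubly bonded oxygen and a furan ring, attached through the furan carbon next to the furan oxygen, so the acyl group is a ketone that links the furan ring to C4. C7, a ring neighbour of C4, bears one hydrogen and no other group.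

Between the two structures, the C3-C4 bond breaks and a new bond forms at C3-C7, so the acyl group is bound to C7 in place of C4. The carbonyl oxygen, the furan ring and the methyl group keep their bonds: the first two stay on C3, the third on C4. In the same step, C4-C6 rises to a double bond and C9-C1 rises to a double bond, while C7-C9 drops to a single bond and C1-C6 drops to a single bond.

In the product, C7 is the saturated carbon of the ring and bears one hydrogen and the acyl group, and C4, with its methyl group, is now a doubly bonded ring carbon.

B3LYP-D3(BJ)/def2-SVP, gas phase, for energies, geometries and harmonic frequencies alike; in this class one molecule passes through the saddle point, and both barriers count from the reactant at its lowest located minimum. The energy that vibrations keep at absolute zero, the zero-point energy, differs between starting point and saddle point: that difference is added. In electronic energy 24.2 kcal/mol, with zero-point energy 22.9 kcal/mol: this reaction's correction comes to -1.3 kcal/mol. 145 reactions of the class are counted: their median correction is -1.0 kcal/mol, and four of five run from -1.5 kcal/mol to -0.8 kcal/mol. Taking 1.0 kcal/mol off the electronic barrier of each of these reactions gave the one with zero-point energy to within 0.5 kcal/mol in at least four cases in five: the margin to keep. What the median correction gives here, 23.2 kcal/mol, misses the computed 22.9 kcal/mol by 0.3 kcal/mol: inside the margin.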